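Which groups sit on the reacting atoms? In `C[CH:1]=[N+:3]=[N-:8]`, C1 carries a methyl group and a hydrogen and is bonded to N3, with N8 at the end of the chain. In `CCC[C:5]#[C:4]C`, the triple bond joins C4, which carries a methyl group, to C5, which carries a propyl group.

What do these two molecules do? The step as drawn is `C[CH:1]=[N+:3]=[N-:8].CCC[C:5]#[C:4]C>>CCC[C:5]1=[C:4](C)[N:8]=[N:3][C@@H:1]1C`. The step drawn here, read from left to right, is a 1,3-dipolar cycloaddition of a diazo compound to an alkyne. Two bonds form, C1-C5 and N8-C4, while C1-N3 drops to a single bond and C4-C5 drops to a double bond. The product has a ring of five atoms.

What might one foresee from the structures alone? The forecaster reasoned that alkyl groups on the triple bond would bring no electronic activation. The alkyne would then be a poor electrophile, and the methyl on C1 and the propyl on C5 would get in each other's way. A barrier clearly above that of the unsubstituted parent was expected. The forecaster reasoned that two sigma bonds would replace two pi bonds. The step should then run strongly downhill, with the alkyl groups expected to trim the energy released only slightly.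

How high is the barrier? Here the level is ωB97M-V/def2-TZVP//B3LYP-D3(BJ)/def2-SVP in the gas phase, energies are told in electronic energy and a barrier is measured from the separated molecules, save where something else is named. The saddle point lies at a barrier of 17.4 kcal/mol at ωB97M-V/def2-TZVP//B3LYP-D3(BJ)/def2-SVP in the gas phase, in electronic energy, above the separated molecules. The blind forecast of 21.0 kcal/mol for the barrier in electronic energy above the separated molecules at ωB97M-V/def2-TZVP//B3LYP-D3(BJ)/def2-SVP in the gas phase came out 3.6 kcal/mol too high.

What becomes of that number in other kinds of energy? Zero-point energy brings a barrier of 18.5 kcal/mol at ωB97M-V/def2-TZVP//B3LYP-D3(BJ)/def2-SVP in the gas phase, in electronic energy with zero-point energy, above the separated molecules. Enthalpy brings a barrier of 17.8 kcal/mol at ωB97M-V/def2-TZVP//B3LYP-D3(BJ)/def2-SVP in the gas phase, in enthalpy, above the separated molecules. Free energy then gives a barrier of 31.8 kcal/mol at ωB97M-V/def2-TZVP//B3LYP-D3(BJ)/def2-SVP in the gas phase, in free energy (harmonic, 1 atm), above the separated molecules. The treatment of low modes after Grimme places each vibration's entropy between that of a harmonic oscillator and that of a free rotor, closer to the rotor the softer the vibration, while zero-point energy and enthalpy stay harmonic. That treatment gives a barrier of 31.7 kcal/mol at ωB97M-V/def2-TZVP//B3LYP-D3(BJ)/def2-SVP in the gas phase, in free energy (low modes after Grimme, 1 atm), above the separated molecules. A change of standard state leads to a barrier of 29.9 kcal/mol at ωB97M-V/def2-TZVP//B3LYP-D3(BJ)/def2-SVP in the gas phase, in free energy (harmonic, 1 M), above the separated molecules. With low modes and standard state both changed, the figure is a barrier of 29.8 kcal/mol at ωB97M-V/def2-TZVP//B3LYP-D3(BJ)/def2-SVP in the gas phase, in free energy (low modes after Grimme, 1 M), above the separated molecules.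

Does the method matter when the geometries stay untouched? With the saddle point and the minima on both sides kept as optimised at B3LYP-D3(BJ)/def2-SVP, the barrier in electronic energy above the separated molecules in the gas phase comes to 14.4 kcal/mol at B3LYP-D3(BJ)/def2-SVP, 16.3 kcal/mol at B3LYP-D3(BJ)/def2-TZVP, 17.4 kcal/mol at ωB97X-D/def2-SVP and 17.4 kcal/mol at ωB97M-V/def2-TZVP. Within one functional, with B3LYP-D3(BJ)/def2-SVP as the reference, B3LYP-D3(BJ)/def2-TZVP//B3LYP-D3(BJ)/def2-SVP gives a barrier, counted from the separated molecules, that is 1.9 kcal/mol higher, in electronic energy in the gas phase. Within one basis set, with B3LYP-D3(BJ)/def2-SVP as the reference, ωB97X-D/def2-SVP//B3LYP-D3(BJ)/def2-SVP gives a barrier, counted from the separated molecules, that is 3.0 kcal/mol higher, in electronic energy in the gas phase.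

What does a surrounding continuum do? The barrier, counted from the separated molecules, rises by 1.3 kcal/mol on the way from the gas phase into a conductor-like polarizable continuum model of acetonitrile, at B3LYP-D3(BJ)/def2-SVP, in electronic energy. With the other model of that solvent, the barrier, counted from the separated molecules, rises by 1.1 kcal/mol on the way from the gas phase into the SMD (solvation model based on density) continuum model of acetonitrile, at B3LYP-D3(BJ)/def2-SVP, in electronic energy. For the second solvent, the barrier, counted from the separated molecules, moves by 0.8 kcal/mol on the way from the gas phase into a conductor-like polarizable continuum model of toluene, at B3LYP-D3(BJ)/def2-SVP, in electronic energy: the two values count as about the same. With its other model, the barrier, counted from the separated molecules, moves by 1.0 kcal/mol on the way from the gas phase into the SMD (solvation model based on density) continuum model of toluene, at B3LYP-D3(BJ)/def2-SVP, in electronic energy: the two values count as about the same.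

Where does the step lead? The calculation finds a -52.8 kcal/mol reaction energy at ωB97M-V/def2-TZVP//B3LYP-D3(BJ)/def2-SVP in the gas phase, in electronic energy, between the minima at the two ends of the path. The same path shows a -48.1 kcal/mol reaction energy at B3LYP-D3(BJ)/def2-SVP in the gas phase, in electronic energy, between the minima at the two ends of the path. The step has a -58.6 kcal/mol reaction energy at ωB97M-V/def2-TZVP//B3LYP-D3(BJ)/def2-SVP in the gas phase, in electronic energy, between the separate, relaxed molecules of the two sides. The blind forecast of -41.0 kcal/mol for the reaction energy in electronic energy between the separate, relaxed molecules of the two sides at ωB97M-V/def2-TZVP//B3LYP-D3(BJ)/def2-SVP in the gas phase came out 17.6 kcal/mol too high.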